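A: In `C[C:7](=[C:9]=O)[CH2:1][CH2:2]C`, C7 carries a methyl group and stands double-bonded to C9, which carries the oxygen. C7 also bears C1, a methylene group, and C1 bears C2, a methylene group with a methyl group on it.

B: And the other side of the arrow?

A: The whole reaction is `C[C:7](=[C:9]=O)[CH2:1][CH2:2]C>>C[C:7]([C:9](=O)[CH2:2]C)=[CH2:1]`. C2-C9 forms and C1-C2 breaks. C1-C7 rises to a double bond and C7-C9 drops to a single bond. The reacting atoms form a ring of four atoms at the transition state.

B: What would one expect from these structures alone?

A: The forecaster reasoned that a saturated alkyl group offers no pi system to ease the bridging at C2. The only help should come from the electrophilic character of C9. The forecaster pictured a costly saddle that would stay below a full homolysis. The new bond to C9 should already be partly made there.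

B: And the sequence of the bonds?

A: The forecaster argued that C2 must be freed from C1 before it can reach C9, so C1-C2 should change before C2-C9. The forecaster reasoned that a strongly exothermic step with a very loose saddle would put that saddle near the middle of the path. A single continuous stage would be expected, with no resting intermediate.

B: Then to the calculation. What conventions does it use?

A: Unless something else is named, an energy here is an electronic energy at B3LYP-D3(BJ)/def2-SVP in the gas phase, and a barrier is counted from the minimum at the reactant end of the path. Bond orders are Wiberg bond orders in the IAO basis and charges are IAO charges.

B: Which bonds do we watch along the path?

A: On C2-C9 and C1-C2, 1% into the stretch of the path in which the bonds change, the electronic energy at B3LYP-D3(BJ)/def2-SVP in the gas phase stands at 36.8 kcal/mol above the minimum at the reactant end of the path; C2-C9 is 2.45 Å long (bond order 0.03), C1-C2 is 1.85 Å long (0.94).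

B: Where does the transition state lie?

A: The transition state lies at 47% of the stretch of the path in which the bonds change.

B: How high is that saddle?

A: The calculation gives a barrier in electronic energy above the minimum at the reactant end of the path at ωB97M-V/def2-TZVP//B3LYP-D3(BJ)/def2-SVP in the gas phase that comes to 85.6 kcal/mol. The path's own profile shows a barrier in electronic energy above the minimum at the reactant end of the path at B3LYP-D3(BJ)/def2-SVP in the gas phase that comes to 81.0 kcal/mol. The blind forecast of 55.0 kcal/mol for the barrier in electronic energy above the minimum at the reactant end of the path at B3LYP-D3(BJ)/def2-SVP in the gas phase came out 26.0 kcal/mol too low.

B: How far have the bonds moved at that saddle?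

A: The blind forecast that the transition state would be central holds: the two forming and breaking bonds have made 51% of their change in bond order at the transition state, on average: by that measure (under 40% early, over 60% late) it is central; where it lies on the way, in per cent of the stretch, is another measure.

B: Do C1-C2 and C2-C9 change together or one after the other?

A: C1-C2 is half changed at 43% of the stretch of the path in which the bonds change. C2-C9 is half changed at 51% of that stretch. As to the sequence, the blind forecast that C1-C2 would change before C2-C9 along the path has the numbers leaning for it: they put C1-C2 ahead, though not by enough on every measure for a firm call.

B: And the shape of the path?

A: The forecast that the path would run in one stage holds: the path runs in one stage.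

B: What of C2-C9 and C1-C2 past the saddle?

A: For these two bonds, 74% into the stretch of the path in which the bonds change, the electronic energy at B3LYP-D3(BJ)/def2-SVP in the gas phase stands at 54.2 kcal/mol above the minimum at the reactant end of the path; C2-C9 is 1.93 Å long (bond order 0.78), C1-C2 is 2.44 Å long (0.03). The point at 74% of that stretch is not the path's end: its energy stands 61.3 kcal/mol above the minimum at the product end of the path. The whole step has a reaction energy of -7.1 kcal/mol in electronic energy between the minima at the two ends of the path at B3LYP-D3(BJ)/def2-SVP in the gas phase.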